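`C/[N:5]=[C:4](\c1ccc(Br)cc1)[N:8]=[N+:1]=[N-:3]`

One bond has to be made and none has to be broken outright: N5-N3 forms, joining the nitrogen of the carbon-nitrogen double bond to the terminal nitrogen of the azide group. Other bonds change in the same step. N5-C4 and N8-N1 drop to single bonds, and C4-N8 gains double-bond character. The link N1-N3, which belongs to the azide group in the reactant, becomes a bond of the new ring.

The reactant is `C/[N:5]=[C:4](/[N:8]=[N+:1]=[N-:3])c1ccc(Br)cc1`. Its central carbon, C4, carries three groups: the doubly bonded N5, the azide group through N8, and an aryl ring. The azide group is a chain of three nitrogens, N8, N1 and N3, drawn with a positive formal charge on N1 and a negative formal charge on N3. N5 carries a methyl group. The aryl ring on C4 is a benzene ring with a bromine atom para to its bond to C4. The reacting atoms therefore run in one open chain, from N5 through C4, N8 and N1 to N3, with a substituent at the N5 end and another on C4.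

The product is `C[n:5]1[n:3][n:1][n:8][c:4]1-c1ccc(Br)cc1`, an isomer of the reactant, and the whole change takes place within one molecule. Its five-membered ring holds four nitrogens and one carbon, and runs N5, C4, N8, N1, N3 and back to N5. The formal charges of the azide group are gone from the drawing. The methyl group stays on N5, now a ring nitrogen bonded to C4 and N3. The bromophenyl group stays on C4, the one ring carbon, which stands between N5 and N8. With its labels, the step reads `C/[N:5]=[C:4](\c1ccc(Br)cc1)[N:8]=[N+:1]=[N-:3]>>C[n:5]1[c:4](-c2ccc(Br)cc2)[n:8][n:1][n:3]1`.

As drawn, this reaction is an azide-tetrazole ring closure; a card of that class is counted over 34 such reactions that we have computed ourselves, each with a path that joins its two ends; all of them start from an N-methylimidoyl azide. At ωB97M-V/def2-TZVP//B3LYP-D3(BJ)/def2-SVP in the gas phase, all energies are electronic; a barrier counts from the minimum at the reactant end of the path. From 13.6 kcal/mol to 14.0 kcal/mol run the middle eight tenths of the card's barriers; the median of all is 13.8 kcal/mol. The card's test on itself: each member is left out in turn and given the median of the others; the mean absolute error is 0.2 kcal/mol, and 100% of the estimates lie within two kcal/mol. Left out in its turn, this reaction is given 13.8 kcal/mol. Calculated, the barrier is 13.8 kcal/mol. That lies inside the span of the card's middle eight tenths. The estimate came out exactly right, to the tenth; the card's mean error is 0.2 kcal/mol. At the saddle point, for N5-N3 eight of ten of the card's reactions have 2.18 Å to 2.20 Å, the card estimates 2.19 Å, and the calculation gives 2.19 Å. Judged by how far the bond changes have come, the transition state is early.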